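I start with the drawing: `C[C:8](=[CH2:1])/[CH:7]=[CH:3]/COC/[CH:2]=[CH:9]/F>>C[C:8]1=[CH:7][C@H:3]2COC[C@@H:2]2[C@@H:9](F)[CH2:1]1`. C8 carries a methyl group. C1 is a bare methylene end. C9 carries the fluorine. C3 and C2 each carry a methylene group of the tether. An ether oxygen joins those two methylene groups. Two bonds form, C1-C9 and C3-C2. C8-C7 rises to a double bond. C1-C8, C7-C3 and C9-C2 each drop to a single bond. The product holds a five-membered ring with the oxygen in it, fused to a six-membered carbon ring. The step drawn here, read from left to right, is an intramolecular Diels-Alder reaction.

I take the forecast next, made from the structures alone. The forecaster reasoned that the short tether would hold C3 and C2 near one another from the outset. The forecaster reasoned that fluorine would only weakly modify the alkene at C9. It reasoned that C3-C2 should change first, and that C1-C9 should lag behind. The forecaster expected both bonds to form through a single transition state, in one stage. The forecaster reasoned that an unactivated alkene and a flexible ether tether should set the height of the barrier. The forecaster reasoned that a reaction releasing energy should reach its transition state before the midpoint of bond formation, and that the uneven bonds should draw it back to the midpoint. The forecaster concluded that the transition state should be central.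

Now I walk the path. The setting, unless another is named: electronic energy, B3LYP-D3(BJ)/def2-SVP, the gas phase, with a barrier measured from the minimum at the reactant end of the path. Bond orders are Wiberg bond orders in the IAO basis and charges are IAO charges. I watch C1-C9 and C3-C2. 2% of the way along the stretch of the path in which the bonds change, the electronic energy at B3LYP-D3(BJ)/def2-SVP in the gas phase lies 14.2 kcal/mol above the minimum at the reactant end of the path; C1-C9 measures 2.76 Å (bond order 0.05), C3-C2 measures 2.58 Å (0.06).

Where does the transition state lie? The transition state is reached at 43% of the stretch of the path in which the bonds change. The blind forecast that the transition state would be central does not hold: judged by how far the bond changes have come at the transition state, 33% on average (under 40% early, over 60% late), the transition state is early; the per cent of the stretch says where it lies on the way, which is another measure.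

How high is the climb? The calculation gives a barrier of 29.5 kcal/mol at ωB97M-V/def2-TZVP//B3LYP-D3(BJ)/def2-SVP in the gas phase, in electronic energy, above the minimum at the reactant end of the path. Beside it stands a barrier of 23.9 kcal/mol at B3LYP-D3(BJ)/def2-SVP in the gas phase, in electronic energy, above the minimum at the reactant end of the path. The blind forecast of 26.0 kcal/mol for the barrier in electronic energy above the minimum at the reactant end of the path at B3LYP-D3(BJ)/def2-SVP in the gas phase proved 2.1 kcal/mol too high.

Do C1-C9 and C3-C2 change together, or one after the other? The blind forecast that C3-C2 would change before C1-C9 along the path does not hold: along the path C1-C9 and C3-C2 change together. C3-C2 and C1-C9 are about equally far along at the transition state.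

How many stages does the path run in? The blind forecast that the path would run in one stage holds: along the path the bonds change in one stage.

I check C1-C9 and C3-C2 once more. 96% of the way along the stretch of the path in which the bonds change, the electronic energy at B3LYP-D3(BJ)/def2-SVP in the gas phase lies 20.2 kcal/mol below the minimum at the reactant end of the path; C1-C9 measures 1.69 Å (bond order 0.93), C3-C2 measures 1.68 Å (0.90). The point at 96% of that stretch is not the path's end: its energy stands 18.5 kcal/mol above the minimum at the product end of the path. The step has a reaction energy of -38.7 kcal/mol at B3LYP-D3(BJ)/def2-SVP in the gas phase, in electronic energy, between the minima at the two ends of the path.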